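The forecaster could see the drawn structures, the bonds that change, the level, the medium and the question asked, and it could see no number from the calculation. The step as drawn is `c1c(c(ccc1O)O[C@H]1[C@H](O)[C@@H](O)[C@H](OC(=O)C)[C@H:5](O1)[CH2:9][O:4][C:8](C)=[O:1])[C@@H]1CC(c2c(O1)c(OC)c(OC)cc2O)=O>>O[C@@H]1[C@H]([C@H](Oc2c(cc(O)cc2)[C@H]2Oc3c(OC)c(OC)cc(c3C(=O)C2)O)O[C:5](=[CH2:9])[C@H]1OC(C)=O)O.[O:4]=[C:8](C)[OH:1]`. This is a loss of acetic acid from an acetate.

In the reactant, C5 is a ring carbon bonded to the ring oxygen, to H5 and to the side-arm carbon C9. C9 carries O4, and O4 joins the arm to the acetate carbon C8, whose carbonyl oxygen is O1. As drawn, O1-H5 forms, while C9-O4 and C5-H5 break. C5-C9 turns into a double bond in the product. In the acetic acid, C8-O1 drops to a single bond and O4-C8 becomes double.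

The forecaster pictured one concerted move in the gas phase, with O1 reaching back to take H5 from C5 while C9-O4 stretched. It reasoned that C9 was primary and would gain little stabilisation from any substituent. It expected the oxygens on the ring to disfavour cationic build-up and to make H5 a little more acidic, and it expected these effects to roughly cancel. It judged that the entropy lost as the arm froze would be offset by the loosening of the separating fragments, so the free energy barrier should sit close to the electronic one. For H5 the forecaster expected a nearly symmetric transfer between C5 and O1. It reasoned that O1 would be a fairly strong base once the carbon-oxygen bond had stretched, and that the primary carbon would leave late.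

On to the calculation: gas-phase free energy (low modes after Grimme, 1 atm and 298 K) is meant, measured from the minimum at the start of the path. The origin of energies and structures is OrbMol v2, a neural network potential. The potential imitates ωB97M-V/def2-TZVPD. A small network taught on like steps at the potential's target DFT level adjusted the electronic energies and left the geometries unchanged. The step costs an activation barrier of 50.4 kcal/mol. The blind forecast of 47.0 kcal/mol for the barrier lay 3.4 kcal/mol too low. The balance of the step is a 4.4 kcal/mol reaction energy from the first minimum to the last, where the products stay together as one complex. The path started from a single initial conformer.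

Now the carbon-oxygen bond on the arm, with C9-O4 of length 1.43 Å at the reactant end of the path and C9-O4 at 2.03 Å at the transition state. For how far each bond has changed, the Wiberg bond orders come from GFN2-xTB. The arm shows a bond order of 0.31 for C9-O4 at the saddle point and a bond order of 1.36 for C5-C9. The acetate carbon shows a bond order of 1.39 for C8-O1 and a bond order of 1.50 for O4-C8. Around H5 the calculation finds a bond order of 0.47 for C5-H5 and a bond order of 0.32 for O1-H5. With C9-O4 already further broken than C5-H5, the primary carbon leaves earlier than the forecaster expected.

Now the hydrogen on the carbon side, with C5-H5 at 1.09 Å at the reactant end of the path and C5-H5 at 1.28 Å at the saddle point. The forecast of 1.32 Å for C5-H5 ended up 0.04 Å too long. The oxygen side has an O1-H5 length of 0.98 Å at the product end of the path and O1-H5 at 1.37 Å at the saddle point. The forecast of 1.29 Å for O1-H5 was 0.08 Å too short. The drawing leaves out a hydrogen bond from a hydroxyl hydrogen to O1, present at the saddle point and at the end. The correction enters the electronic energy only, and the thermal terms are the potential's own.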